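Notes on one step, drawing in front of me: `CCC[CH2:9][OH:6].COC[C:4](C(F)F)=[O:1]>>CCC[CH:9]=[O:6].COC[C@H:4](C(F)F)[OH:1]`.

On the left, C9 carries a propyl chain, the oxygen O6, the hydrogen H9 and one further unnamed hydrogen, and O6 carries H6. The other molecule is a ketone with C4 as its carbonyl carbon, double-bonded to O1. Right next to C4 sit a difluoromethyl group, whose carbon holds two fluorines and a hydrogen, and a methoxymethyl group, which puts a methylene between C4 and the ether oxygen. On the right, C9 is an aldehyde carbon, joined to O6 by a double bond and still holding its unnamed hydrogen. C4 is now a stereocentre with the former H9 and a hydroxyl group made of O1 and the former H6.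

So H9 goes from C9 to C4, and H6 goes from O6 to O1. Two bonds form, H9-C4 and H6-O1, and two break, H9-C9 and O6-H6. C9-O6 rises to a double bond, and C4-O1 drops to a single bond. None of the drawn changes touches the propyl chain, the fluorines or the methoxy oxygen.

The step drawn here, read from left to right, is an uncatalysed transfer of two hydrogens from an alcohol to a carbonyl group.

Open from the drawing alone: the place of the transition state on the path, its height, and where H9 and H6 stand at it.

Conventions for everything below. The setting, unless another is named: electronic energy, B3LYP-D3(BJ)/def2-SVP, the gas phase, with a barrier measured from the complex of the two partners. Bond orders are Wiberg bond orders in the IAO basis. Along the path the bonds change in one stage.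

Now the path, from the reactant end. The atoms to watch are H9, with C9 and C4 as its neighbours, and H6, with O6 and O1 as its neighbours. 2% of the way along the stretch of the path in which the bonds change, the electronic energy at B3LYP-D3(BJ)/def2-SVP in the gas phase lies 11.2 kcal/mol above the complex of the two partners; H9-C4 measures 1.88 Å (bond order 0.06), H6-O1 measures 1.72 Å (0.08), H9-C9 measures 1.11 Å (0.88), O6-H6 measures 0.97 Å (0.79).

Where does the transition state lie? The transition state comes at 52% of the stretch of the path in which the bonds change.

How far has the bond change gone at that point? At the transition state the four forming and breaking bonds stand, on average, at 49% of their change in bond order; under 40% counts as early and over 60% as late, so it is central; the per cent of the stretch measures something else, the place on the way.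

How does H9 stand there between C9 and C4? At the transition state, H9-C9 and H9-C4 are about equally far along.

And H6, between O6 and O1? H6-O1 and O6-H6 are about equally far along at the transition state.

How high is this saddle point? The calculation gives a 25.8 kcal/mol barrier in electronic energy above the complex of the two partners at B3LYP-D3(BJ)/def2-SVP in the gas phase. Beside it stands a 31.8 kcal/mol barrier in electronic energy above the complex of the two partners at ωB97M-V/def2-TZVP//B3LYP-D3(BJ)/def2-SVP in the gas phase.

Now to H9-C4 and H6-O1 once more, with H9-C9 and O6-H6 beside them. 98% of the way along the stretch of the path in which the bonds change, the electronic energy at B3LYP-D3(BJ)/def2-SVP in the gas phase lies 8.8 kcal/mol above the complex of the two partners; H9-C4 measures 1.10 Å (bond order 0.84), H6-O1 measures 0.98 Å (0.76), H9-C9 measures 1.75 Å (0.08), O6-H6 measures 1.64 Å (0.11).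

At 98% of that stretch the path is not yet at its end: the energy there lies 15.5 kcal/mol above the minimum at the product end of the path. The step as a whole carries a reaction energy of -6.7 kcal/mol in electronic energy between the minima at the two ends of the path at B3LYP-D3(BJ)/def2-SVP in the gas phase.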